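A sceptic trusts the drawing before anything else, so begin there: `COC(=O)[C:6]#[N+:4][N-:3]C.c1cncc([C:1]#[CH:7])c1>>COC(=O)[c:6]1[n:4][n:3](C)[c:1](-c2cccnc2)[cH:7]1`. C6 carries the ester group and is bonded to N4, N4 is bonded to N3, and N3 carries the methyl group. On the other molecule, C1 carries the pyridine ring, while C7 is the terminal alkyne carbon with its hydrogen. The step drawn here, read from left to right, is a 1,3-dipolar cycloaddition of a nitrile imine to an alkyne. Partner A is `C[N-:3][N+:4]#[C:6]C(=O)OC`, which bears N3, N4 and C6, and partner B is `[CH:7]#[C:1]c1cccnc1`, which bears C1 and C7. Two bonds must form, C6-C7 and N3-C1. The product ring holds five atoms: C6, N4, N3, C1 and C7.

Two terms need fixing now: charges are IAO charges and bond orders are Wiberg bond orders in the IAO basis, at B3LYP-D3(BJ)/def2-SVP.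

What could anyone say from these structures alone? The forecaster reasoned that the ester group would make C6 the electrophilic end of the dipole. It reasoned that the pyridine ring on C1 would leave C7 as the nucleophilic site reaching toward C6. The forecaster concluded that C6-C7 would run ahead of N3-C1 at the transition state. It thought that the aryl group on C1 would add resistance to the closing of N3-C1. The forecaster expected both bonds to be still long there, with C6-C7 noticeably shorter. The forecaster reasoned that a reactive dipole and an open alkyne end at C7 should ease the barrier.

Each of those claims needs a test, and the geometry comes first. The optimised saddle point has lengths of 2.28 Å for C6-C7 and 2.60 Å for N3-C1 at the transition state. The forecast of 2.15 Å for C6-C7 proved 0.13 Å too short, which counts as a hit. The forecast of 2.45 Å for N3-C1 proved 0.15 Å too short, which counts as a hit. For scale, the product has C6-C7 measuring 1.42 Å at the product end of the path and N3-C1 measuring 1.38 Å.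

Is this structure a genuine saddle point? It has a single imaginary frequency of 319i cm-1. How is that motion shared out? C6-C7 makes up 80% of the stretching of the two forming bonds in the imaginary mode, and N3-C1 makes up 20% of the stretching of the two forming bonds in the imaginary mode.

How far has each forming bond travelled? C6-C7 has covered 17% of the way to its product bond order at the transition state, and N3-C1 has covered 10% of the way to its product bond order. The same structure has C6-C7 with a bond order of 0.22 and N3-C1 with a bond order of 0.12. What of the sequence along the whole path? Along the path C6-C7 changes before N3-C1. The blind forecast that C6-C7 would be further along than N3-C1 at the transition state has the numbers leaning in its favour: they put C6-C7 ahead, though not by enough on every measure for a firm call.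

Where on the road from reactant to product does this structure lie? The saddle point is early, and along the path the bonds change in one stage. Which partner gives electrons on the way there? Partner A has given up 0.03 e of charge at the transition state, and partner B has taken up 0.03 e of charge at the transition state.

Energies need a convention: the level is ωB97M-V/def2-TZVP//B3LYP-D3(BJ)/def2-SVP in the gas phase, the energies are given in electronic energy and a barrier is counted from the complex of the two partners, unless something else is named. What does it cost to bend each partner into shape? The electronic distortion energy of partner A at B3LYP-D3(BJ)/def2-SVP in the gas phase, 9.7 kcal/mol, is larger than that of partner B, 3.5 kcal/mol. Against that cost stands an electronic interaction energy of -11.7 kcal/mol between the two distorted partners at the transition state at B3LYP-D3(BJ)/def2-SVP in the gas phase.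

How high is the climb, then? The calculation gives a barrier that comes to 10.7 kcal/mol above the complex of the two partners, in electronic energy at ωB97M-V/def2-TZVP//B3LYP-D3(BJ)/def2-SVP in the gas phase. The blind forecast of 11.0 kcal/mol for the barrier in electronic energy above the complex of the two partners at ωB97M-V/def2-TZVP//B3LYP-D3(BJ)/def2-SVP in the gas phase proved 0.3 kcal/mol too high, which counts as a hit. And where does the step end? It ends with a reaction energy that comes to -110.5 kcal/mol between the minima at the two ends of the path, in electronic energy at ωB97M-V/def2-TZVP//B3LYP-D3(BJ)/def2-SVP in the gas phase.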